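`C=C[C:2]#[N+:5][O-:8].COC(=O)C1=CC(=O)[CH:3]=[CH:7]C1=O`

Two new bonds have to be made, C2-C3 and O8-C7, and no bond breaks outright as drawn: in the same step C2-N5 drops from a triple to a double bond and C3-C7 drops to a single bond. The reaction as a whole is `C=C[C:2]#[N+:5][O-:8].COC(=O)C1=CC(=O)[CH:3]=[CH:7]C1=O>>C=C[C:2]1=[N:5][O:8][C@H:7]2C(=O)C(C(=O)OC)=CC(=O)[C@@H:3]12`. One reactant, `C=C[C:2]#[N+:5][O-:8]`, is an open chain of five heavy atoms. Its reacting end is the unit C2, N5, O8: C2 is triple-bonded to N5, N5 carries a positive formal charge, and O8, bonded to N5, carries a negative one. A vinyl group is the one substituent, and it stands on C2. The other reactant, `COC(=O)C1=CC(=O)[CH:3]=[CH:7]C1=O`, is a quinone: a six-membered carbon ring with two ketone carbonyls opposite each other and two ring double bonds. C3 and C7 are the two carbons of the unsubstituted ring double bond, and each bears one hydrogen. The other ring double bond joins a ring carbon bearing hydrogen to the ring carbon bearing a methyl ester group. Each of C3 and C7 has a ketone carbon as its ring neighbour. The ketone carbon beside C7 is bonded to the ester-bearing carbon, and the ketone carbon beside C3 is bonded to the ring carbon with hydrogen. The product, `C=C[C:2]1=[N:5][O:8][C@H:7]2C(=O)C(C(=O)OC)=CC(=O)[C@@H:3]12`, is bicyclic. C2, N5, O8, C7 and C3 make up a new five-membered ring, and the formal charges on N5 and O8 are gone. This ring shares C3 and C7 with the six-membered ring. The vinyl group stays on C2, now a ring carbon. C3 and C7 each keep their hydrogen and are drawn as defined stereocentres. Both ketone carbonyls remain in the six-membered ring, and the ester group stays on its ring carbon, which is still part of a ring double bond. This reaction's class has a card, which rests on 54 reactions of our own computing; each is, as drawn, a 1,3-dipolar cycloaddition of a nitrile oxide to an alkene, and has a path that joins its two ends; all of them pair a nitrile oxide with a doubly activated cyclic alkene. Energies are electronic energies at ωB97M-V/def2-TZVP//B3LYP-D3(BJ)/def2-SVP in the gas phase; a barrier counts from the separated molecules. On the card the middle eight tenths of the barriers run from 5.1 kcal/mol to 12.6 kcal/mol, around a median of 7.4 kcal/mol. As an estimate for a member left out, the median of the others has a mean absolute error of 2.3 kcal/mol; for 56% of the members it lies within two kcal/mol. The card's estimate for this reaction, made without it, comes to 7.3 kcal/mol. Computed for this reaction itself, the barrier is 8.3 kcal/mol. Against the card's middle eight tenths this barrier lies inside the span. The estimate came out 1.0 kcal/mol too low, a miss smaller than the card's mean error of 2.3 kcal/mol. At the saddle point, for C2-C3 the card's middle eight tenths run from 2.11 Å to 2.24 Å, the card's estimate is 2.17 Å, the calculated length 2.15 Å; for O8-C7 the card's middle eight tenths run from 2.20 Å to 2.38 Å, the card's estimate is 2.29 Å, the calculated length 2.25 Å. The saddle point is early, judged by how far the bond changes have come.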